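`CS(=O)(=O)[C:8]([CH:2]=[CH2:5])=[CH2:3].O=C[C:7](Cl)=[CH2:4]`

Let us start with the bonds. C5-C7 forms and C3-C4 forms, and these are the two new bonds of the step. Around them, C5-C2 drops to a single bond, C8-C3 drops to a single bond, C7-C4 drops to a single bond, and C2-C8 rises to a double bond.

Now the molecules. We draw the diene `CS(=O)(=O)[C:8]([CH:2]=[CH2:5])=[CH2:3]` on the left; C8 carries the methylsulfonyl group, while C5 and C3 are its two methylene ends. On the right we draw `O=C[C:7](Cl)=[CH2:4]`; C7 carries both the chlorine and the aldehyde group, and C4 is a methylene end. The substituted carbon C7 is joined to C5, and the two methylene ends C3 and C4 are joined to each other. What comes out is the cyclohexene `CS(=O)(=O)[C:8]1=[CH:2][CH2:5][C@@:7](Cl)(C=O)[CH2:4][CH2:3]1`, with C7 as a carbon that has four different neighbours.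

At the saddle point the reacting atoms form a ring of six atoms, the diene is s-cis, and the approach is exo. All structures, the saddle point and the minima on both sides, are optimised at B3LYP-D3(BJ)/def2-SVP in the gas phase; each further level is a single point on those structures.

What do we want to know? How high is the barrier at the level of the geometries? What do the two further levels give for it, and which way and how far does each one differ? And the reaction energy?

Before any number goes on the board we fix our convention: energies are given in electronic energy at B3LYP-D3(BJ)/def2-SVP in the gas phase, unless something else is named, and a barrier is counted from the separated molecules.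

For the climb, the calculation finds a barrier of 5.8 kcal/mol in electronic energy above the separated molecules at B3LYP-D3(BJ)/def2-SVP in the gas phase. On the product side we write a reaction energy in electronic energy between the separate, relaxed molecules of the two sides at B3LYP-D3(BJ)/def2-SVP in the gas phase that comes to -51.4 kcal/mol.

We take the next level by name. The single points yield a barrier of 11.1 kcal/mol in electronic energy above the separated molecules at M06-2X/6-311+G(d,p)//B3LYP-D3(BJ)/def2-SVP in the gas phase. As for the shift, going from B3LYP-D3(BJ)/def2-SVP to M06-2X/6-311+G(d,p)//B3LYP-D3(BJ)/def2-SVP, in electronic energy in the gas phase, raises the barrier, counted from the separated molecules, by 5.3 kcal/mol. Beside it stands a reaction energy in electronic energy between the separate, relaxed molecules of the two sides at M06-2X/6-311+G(d,p)//B3LYP-D3(BJ)/def2-SVP in the gas phase that comes to -53.2 kcal/mol.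

Then the third level. Here we have a barrier of 13.1 kcal/mol in electronic energy above the separated molecules at ωB97X-D/6-311+G(d,p)//B3LYP-D3(BJ)/def2-SVP in the gas phase. Against the level of the geometries, going from B3LYP-D3(BJ)/def2-SVP to ωB97X-D/6-311+G(d,p)//B3LYP-D3(BJ)/def2-SVP, in electronic energy in the gas phase, raises the barrier, counted from the separated molecules, by 7.3 kcal/mol. The remaining entry on the board is a reaction energy in electronic energy between the separate, relaxed molecules of the two sides at ωB97X-D/6-311+G(d,p)//B3LYP-D3(BJ)/def2-SVP in the gas phase that comes to -53.9 kcal/mol.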